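I start with what is drawn. The diene is `Cl[C:6]([CH:9]=[CH2:2])=[CH2:7]`. Its chain runs C2, C9, C6, C7. The ends C2 and C7 are both methylene carbons. C6 carries the chlorine, C9 carries only a hydrogen. The partner is `CN1C(=O)[CH:3]=[CH:5]C1=O`, a five-membered imide ring with a methyl group on nitrogen. Its alkene carbons C3 and C5 each sit next to a carbonyl group.

Now the bonds. C2-C3 forms and C7-C5 forms. C9-C6 rises to a double bond. C2-C9, C6-C7 and C3-C5 each drop to a single bond. The reacting atoms make a ring of six atoms at the transition state. I commit to that list for both paths, since the same bonds change in each.

Where is the fork, then? It lies in the name of the approach. One path goes by exo and ends at `CN1C(=O)[C@H]2CC(Cl)=CC[C@H]2C1=O`. The other goes by endo and ends at `CN1C(=O)[C@H]2CC=C(Cl)C[C@H]2C1=O`. These products are mirror images, and each path gives both, so the hand drawn is arbitrary.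

Before any number, I note what one would expect from the structures alone. The forecaster reasoned that the chlorine on C6 stands off both new bonds and should do little to tell the two approaches apart. It reasoned that in the endo arrangement the carbonyl groups would be close to the inner diene carbons, and that this contact should bring the barrier down. The forecaster argued that the exo arrangement would lack that contact. The forecaster thought that an open-chain diene should show a weaker preference than a rigid cyclic one. The forecaster expected that the endo path would have the lower barrier, with a gap expected to stay small.

I need a convention for energies now: barriers are counted from the separated molecules; unless something else is named they are given in electronic energy, in the gas phase, at ωB97M-V/def2-TZVP//B3LYP-D3(BJ)/def2-SVP. On the order of the two barriers, the blind forecast that the endo path would have the lower barrier holds: the barrier in electronic energy above the separated molecules at ωB97M-V/def2-TZVP//B3LYP-D3(BJ)/def2-SVP in the gas phase on the exo path, 15.1 kcal/mol, is higher than that on the endo path, 12.1 kcal/mol. Next the size of the difference. The blind forecast of 1.5 kcal/mol for the gap by which the endo path would lie below the other, both barriers taken in electronic energy above the separated molecules at ωB97M-V/def2-TZVP//B3LYP-D3(BJ)/def2-SVP in the gas phase, came out 1.5 kcal/mol too small, which counts as a hit.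

I write the difference down on its own, from the common zero: the barrier in electronic energy above the separated molecules at ωB97M-V/def2-TZVP//B3LYP-D3(BJ)/def2-SVP in the gas phase of the exo path lies 3.0 kcal/mol above that of the endo path. The calculation's verdict is that the endo path is favoured over the exo path, of the paths computed.

What sets the two saddle points apart? I have to fix terms before I speak of bonds and charges: by bond order is meant the Wiberg bond order in the IAO basis, by charge the IAO charge, at B3LYP-D3(BJ)/def2-SVP. I ask where on the path each saddle point lies, and the transition state is early in both paths. I ask about the two new bonds on the endo path, and at the endo transition state, C7-C5 and C2-C3 are about equally far along. For the exo path I leave that question open. Then I set the paths side by side, and the two paths are about the same in the mean share of their change in bond order that the two forming bonds have made, the charge on C2, the charge on C7, the charge on C3, the charge on C5 and the synchronicity, all at the transition state.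

The products come next. In the computed reaction energies, the reaction energy in electronic energy between the separate, relaxed molecules of the two sides at ωB97M-V/def2-TZVP//B3LYP-D3(BJ)/def2-SVP in the gas phase on the exo path, -49.6 kcal/mol, is higher than that on the endo path, -51.5 kcal/mol. Since enantiomers have the same energy, that gap can only come from the conformers computed.

One check is left, the barriers at the level of the geometries themselves. There the barrier in electronic energy above the separated molecules at B3LYP-D3(BJ)/def2-SVP in the gas phase on the endo path, 4.7 kcal/mol, is lower than that on the exo path, 8.8 kcal/mol.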